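The question is which bonds are new and which are gone between the two sides of this step. On the left stand `C/[CH:3]=[C:6](/C)[O:5][B:7](C)C`, in which C3 carries a methyl group and a hydrogen, C6 a methyl group and B7 two methyl groups, and `[CH2:2]=[O:8]`, in which C2 carries two hydrogens. On the right stands one molecule, `C[C@H:3]([C:6](C)=[O:5])[CH2:2][O:8][B:7](C)C`. The step drawn here, read from left to right, is an aldol addition of a boron enolate to an aldehyde over a ring of six in which boron passes from the enolate's oxygen to the aldehyde's. The enolate has the carbon-carbon double bond C3-C6, with O5 on C6 and B7 on O5, and the methyl groups on C3 and C6 are drawn trans across that double bond. The aldehyde has the double bond O8-C2 and carries no carbon group on C2. The molecule on the right is a ketone at C6, whose carbonyl oxygen is O5, and C3 in it is a stereocentre with one configuration drawn. Two bonds form: C3-C2 joins the enolate carbon to the aldehyde carbon, and B7-O8 joins boron to the aldehyde oxygen. One bond breaks, O5-B7. C6-O5 rises to a double bond. C3-C6 drops to a single bond, and O8-C2 drops to a single bond. Both reaction energies are differences between the separate, relaxed molecules of the two sides, product side less reactant side; geometries, harmonic frequencies and energies are all computed at B3LYP-D3(BJ)/def2-SVP in the gas phase; the class is one in which two molecules become one; each species counts as an ideal gas at 1 atm, 298.15 K; what is called the entropy term is minus the temperature times the change of entropy: plus where entropy is lost, minus where it is gained. For this step the calculation gives a reaction energy of -34.3 kcal/mol in electronic energy and of -18.7 kcal/mol in free energy: its correction is +15.6 kcal/mol. Two molecules end as one, so free motion has turned into vibration: the entropy term alone comes to +12.1 kcal/mol; zero-point energy and thermal enthalpy make up the other +3.5 kcal/mol of the correction. Taking every class together, over 30,148 computed steps in which two molecules become one, none larger than 28 non-hydrogen atoms, the corrections have +18.1 kcal/mol as their median, and four in five of them lie from +16.0 kcal/mol to +19.8 kcal/mol; a step of an unknown class can go by the rule by the count of molecules: add 18.1 kcal/mol to its electronic reaction energy, with a margin of 2.1 kcal/mol. The margin is too narrow for some kinds of joining, though, whose correction is only about 15 kcal/mol. Among 70 counted steps of this class the median correction is +16.3 kcal/mol; +15.0 kcal/mol to +16.9 kcal/mol holds four in five; this step lies inside that range. The class's own rule puts the reaction energy in free energy of a further step of the class at its electronic reaction energy plus 16.3 kcal/mol, margin 1.3 kcal/mol, and at least four in five of the counted corrections lie that near the median; a margin here is on the correction alone, not on the reaction energy's own accuracy. This step by the count of molecules: -16.2 kcal/mol, against -18.7 kcal/mol from the calculation, a gap of 2.5 kcal/mol, outside the count's margin of 2.1 kcal/mol. With the class's median instead, -34.3 kcal/mol plus 16.3 kcal/mol makes -18.0 kcal/mol, 0.7 kcal/mol away from the computed -18.7 kcal/mol, inside the class's margin of 1.3 kcal/mol; of the two the class's rule lands nearer.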